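`C[C:7](=[NH:4])[O:2][CH2:5]/[CH:1]=[CH:8]/c1cccc(F)c1`

I read the drawing before anything else. C7 carries a methyl group, a double bond to N4 and a single bond to O2. O2 leads on to the methylene carbon C5. C5 is joined to C1, and C1 is double-bonded to C8. C8 bears the fluorophenyl ring.

Here is the step: `C[C:7](=[NH:4])[O:2][CH2:5]/[CH:1]=[CH:8]/c1cccc(F)c1>>C[C:7]([NH:4][C@@H:8](c1cccc(F)c1)[CH:1]=[CH2:5])=[O:2]`. The step drawn here, read from left to right, is a [3,3]-sigmatropic rearrangement of an allylic imidate to an amide (the Overman type).

I commit to the bookkeeping now. N4-C8 forms. O2-C5 breaks. C7-O2 rises to a double bond. N4-C7 drops to a single bond. C5-C1 rises to a double bond. C1-C8 drops to a single bond. So C8 ends up holding N4, the aryl ring, a hydrogen and C1. The reacting atoms form a ring of six atoms, and at the saddle point that ring is a chair.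

What can be said from the structures alone? The forecaster reasoned that nothing here would polarize the imidate, with no metal and no acid present. It thought the imine nitrogen would be only a moderate nucleophile. It argued that the bond to O2 would be a fairly strong one to cleave. The forecaster concluded that these two features would fix the height of the barrier. The forecaster reasoned that the aryl group on C8 could stabilize positive charge as O2-C5 loosened. It expected O2-C5 to break ahead of N4-C8 forming. The forecaster judged that the transition state would lie centrally, since the bond changes should be only partly advanced. It pictured one concerted event, so that the path would run in one stage.

Now I go to the calculation. What follows is electronic energy at B3LYP-D3(BJ)/def2-SVP in the gas phase, with each barrier counted from the minimum at the reactant end of the path, wherever nothing else is named. Bond orders are Wiberg bond orders in the IAO basis.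

I watch N4-C8 and O2-C5 along the stretch. The point at 27% of the stretch of the path in which the bonds change has an electronic energy at B3LYP-D3(BJ)/def2-SVP in the gas phase of 34.1 kcal/mol above the minimum at the reactant end of the path, with 2.30 Å for N4-C8 (bond order 0.15), 1.81 Å for O2-C5 (0.59).

Where does the transition state lie? The transition state comes at 44% of the stretch of the path in which the bonds change. The blind forecast that the transition state would be central holds: the two forming and breaking bonds have made 47% of their change in bond order at the transition state, on average: by that measure (under 40% early, over 60% late) it is central; where it lies on the way, in per cent of the stretch, is another measure.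

How high is the crest? The calculation gives a 41.6 kcal/mol barrier at ωB97M-V/def2-TZVP//B3LYP-D3(BJ)/def2-SVP in the gas phase, in electronic energy, above the minimum at the reactant end of the path. For the path itself I take a 37.3 kcal/mol barrier at B3LYP-D3(BJ)/def2-SVP in the gas phase, in electronic energy, above the minimum at the reactant end of the path. The blind forecast of 30.0 kcal/mol for the barrier in electronic energy above the minimum at the reactant end of the path at B3LYP-D3(BJ)/def2-SVP in the gas phase turned out 7.3 kcal/mol too low.

How do N4-C8 and O2-C5 run against each other? O2-C5 is half changed at 37% of the stretch of the path in which the bonds change, and N4-C8 is half changed at 56% of that stretch. Turning to the sequence, the blind forecast that O2-C5 would change before N4-C8 along the path has the numbers leaning for it: they put O2-C5 ahead, though not by enough on every measure for a firm call. The forecast that the path would run in one stage holds: the path has a single stage.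

Next I check N4-C8 and O2-C5 again. The point at 96% of the stretch of the path in which the bonds change has an electronic energy at B3LYP-D3(BJ)/def2-SVP in the gas phase of 14.7 kcal/mol above the minimum at the reactant end of the path, with 1.61 Å for N4-C8 (bond order 0.87), 2.39 Å for O2-C5 (0.04). The path goes on beyond the point at 96% of that stretch: the energy there is still 26.0 kcal/mol above the minimum at the product end of the path. The step has a -11.3 kcal/mol reaction energy at B3LYP-D3(BJ)/def2-SVP in the gas phase, in electronic energy, between the minima at the two ends of the path.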